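`C=C[N:2]=[N+:1]=[N-:4].C[C:3]#[C:7]c1ccccn1`

The ring to keep in view has five atoms, N2, N1 and N4 from the azide chain and C3 and C7 from the alkyne, all in `C=C[N:2]=[N+:1]=[N-:4].C[C:3]#[C:7]c1ccccn1>>C=C[n:2]1[n:1][n:4][c:7](-c2ccccn2)[c:3]1C`. As drawn, from left to right, this step is a 1,3-dipolar cycloaddition of an azide to an alkyne.

Now the partners, one at a time. In `C=C[N:2]=[N+:1]=[N-:4]` the three nitrogens are joined in a row, N2 to N1 to N4, with a plus charge drawn on N1 and a minus charge on N4. N2 carries the vinyl group, and N4 is the terminal nitrogen of the chain. In `C[C:3]#[C:7]c1ccccn1` C3 and C7 are joined by a triple bond. C3 carries a methyl group, and C7 carries a pyridine ring through the ring carbon next to the ring nitrogen.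

In `C=C[n:2]1[n:1][n:4][c:7](-c2ccccn2)[c:3]1C` the same five atoms are closed into one ring: N2 is bonded to N1 and C3, N1 to N4, N4 to C7, and C7 to C3. N2 keeps the vinyl group, C3 the methyl group and C7 the pyridine ring, which is drawn unchanged on both sides. The formal charges drawn on N1 and N4 are gone. So two bonds form, N2-C3 and N4-C7. Each joins an end of the azide chain to one alkyne carbon: the vinyl-bearing N2 goes to the methyl-bearing C3, and the terminal N4 goes to the pyridine-bearing C7. The methyl group thus stands next to the vinyl group on the new ring.

Open from the drawing alone: how high the path climbs, where its top sits, and how far the two new bonds have come there.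

Conventions for these notes: unless something else is named, barriers are counted from the complex of the two partners and given in electronic energy, in the gas phase, at B3LYP-D3(BJ)/def2-SVP. The bond orders are of Wiberg's kind, in the IAO basis. The path has a single stage.

N2-C3 and N4-C7 are the two distances to read along the path. The point at 2% of the stretch of the path in which the bonds change has an electronic energy at B3LYP-D3(BJ)/def2-SVP in the gas phase of 16.5 kcal/mol above the complex of the two partners, with 2.50 Å for N2-C3 (bond order 0.07), 2.57 Å for N4-C7 (0.07).

Where on the path does the transition state lie? The transition state lies at 29% of the stretch of the path in which the bonds change.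

How high is it? The saddle point gives a barrier that comes to 21.0 kcal/mol above the complex of the two partners, in electronic energy at B3LYP-D3(BJ)/def2-SVP in the gas phase. Right beside it stands a barrier that comes to 25.6 kcal/mol above the complex of the two partners, in electronic energy at ωB97M-V/def2-TZVP//B3LYP-D3(BJ)/def2-SVP in the gas phase.

How far have the two forming bonds come at that saddle point? At the transition state the two forming bonds stand, on average, at 20% of their change in bond order; under 40% counts as early and over 60% as late, so it is early; the per cent of the stretch measures something else, the place on the way.

Then N2-C3 and N4-C7 again, past the transition state. The point at 75% of the stretch of the path in which the bonds change has an electronic energy at B3LYP-D3(BJ)/def2-SVP in the gas phase of 13.7 kcal/mol below the complex of the two partners, with 1.80 Å for N2-C3 (bond order 0.83), 1.57 Å for N4-C7 (1.00). The path goes on beyond the point at 75% of that stretch: the energy there is still 56.4 kcal/mol above the minimum at the product end of the path. For the step as drawn, the calculation finds a reaction energy that comes to -70.1 kcal/mol between the minima at the two ends of the path, in electronic energy at B3LYP-D3(BJ)/def2-SVP in the gas phase.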